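Two partners meet in this step: `[cH:9]1[cH:8][n:3][n:11][cH:1][n:2]1.c1ccc(C[CH:7]=[CH2:4])cc1>>c1ccc(C[C@@H:7]2[C@@H:8]3[CH:9]=[N:2][C@@H:1]([N:11]=[N:3]3)[CH2:4]2)cc1`. In the six-membered ring of `[cH:9]1[cH:8][n:3][n:11][cH:1][n:2]1`, the carbon C1 stands between the nitrogens N2 and N11. The carbon C8 has N3 on one side and C9 on the other, and C9 is joined to N2. Each of these three ring carbons carries one hydrogen. In `[CH2:4]=[CH:7]Cc1ccccc1`, C7 bears the benzyl group through its methylene carbon, and C4 is the plain methylene end of the double bond. The new bonds are C8-C7 and C1-C4. They turn the flat ring into the bicyclic `[CH:9]1=[N:2][C@@H:1]2[CH2:4][C@H:7](Cc3ccccc3)[C@H:8]1[N:3]=[N:11]2`, in which C1 and C8 are linked by three bridges of two atoms each: N11 and N3, N2 and C9, C4 and C7. In the drawn product, N3-N11 and C9-N2 are double bonds, while C8-N3, N11-C1, C9-C8 and C1-N2 are single, and C7-C4 drops to a single bond. The step drawn here, read from left to right, is a Diels-Alder reaction of an azine with an alkene or allene.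

The forecaster reasoned that the three nitrogens made the ring poor in electrons. It reasoned that the ring would supply the empty orbital and the alkene the filled one. The forecaster judged the benzyl group a weak donor out of conjugation with the double bond. The match should be mediocre on those terms. The forecaster expected a barrier near the upper end of the range for unactivated alkenes. It thought that two new carbon-carbon single bonds would outweigh the two lost pi bonds and the stabilisation of the ring. It expected a reaction energy clearly but not strongly negative.

How high is the climb? Unless something else is named, barriers are counted from the separated molecules and given in electronic energy, in the gas phase, at ωB97M-V/def2-TZVP//B3LYP-D3(BJ)/def2-SVP. The calculation arrives at a barrier of 18.2 kcal/mol above the separated molecules, in electronic energy at ωB97M-V/def2-TZVP//B3LYP-D3(BJ)/def2-SVP in the gas phase. The blind forecast of 27.0 kcal/mol for the barrier in electronic energy above the separated molecules at ωB97M-V/def2-TZVP//B3LYP-D3(BJ)/def2-SVP in the gas phase came out 8.8 kcal/mol too high.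

Two starting points are open to a pair of partners: the molecules apart, or the complex that they form. The same saddle point also carries a barrier of 24.5 kcal/mol above the complex of the two partners, in electronic energy at ωB97M-V/def2-TZVP//B3LYP-D3(BJ)/def2-SVP in the gas phase. Counted from the complex of the two partners the barrier in electronic energy at B3LYP-D3(BJ)/def2-SVP in the gas phase is 8.2 kcal/mol higher than counted from the separated molecules. Keep basis-set superposition in mind: with a double-zeta basis, partners that sit close use each other's basis functions, so the complex and the saddle point both come out a few kcal/mol too low relative to the separated molecules.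

The next thing to vary is the method, with every structure kept as it stands. Keeping the structures of the saddle point and of the minima on both sides as B3LYP-D3(BJ)/def2-SVP gave them, the barrier in electronic energy above the separated molecules in the gas phase is 14.5 kcal/mol at B3LYP-D3(BJ)/def2-SVP, 13.4 kcal/mol at B3LYP-D3(BJ)/6-31G(d), 18.0 kcal/mol at B3LYP-D3(BJ)/def2-TZVP, 11.0 kcal/mol at PBE0-D3(BJ)/def2-SVP and 18.2 kcal/mol at ωB97M-V/def2-TZVP. For one change of basis set, set against B3LYP-D3(BJ)/def2-SVP, B3LYP-D3(BJ)/def2-TZVP//B3LYP-D3(BJ)/def2-SVP raises the barrier, counted from the separated molecules, by 3.5 kcal/mol; both barriers are in electronic energy in the gas phase. For a second change of basis set, set against B3LYP-D3(BJ)/def2-SVP, B3LYP-D3(BJ)/6-31G(d)//B3LYP-D3(BJ)/def2-SVP lowers the barrier, counted from the separated molecules, by 1.1 kcal/mol; both barriers are in electronic energy in the gas phase. For the change of functional, set against B3LYP-D3(BJ)/def2-SVP, PBE0-D3(BJ)/def2-SVP//B3LYP-D3(BJ)/def2-SVP lowers the barrier, counted from the separated molecules, by 3.5 kcal/mol; both barriers are in electronic energy in the gas phase.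

Solvent enters last, with two solvents and two continuum models for each. The barrier, counted from the separated molecules, moves by 0.1 kcal/mol on the way from the gas phase into a conductor-like polarizable continuum model of acetonitrile, at B3LYP-D3(BJ)/def2-SVP, in electronic energy: the two values count as about the same. The second model of that solvent comes next: the barrier, counted from the separated molecules, rises by 1.3 kcal/mol on the way from the gas phase into the SMD (solvation model based on density) continuum model of acetonitrile, at B3LYP-D3(BJ)/def2-SVP, in electronic energy. For the other solvent, the barrier, counted from the separated molecules, moves by 0.1 kcal/mol on the way from the gas phase into a conductor-like polarizable continuum model of toluene, at B3LYP-D3(BJ)/def2-SVP, in electronic energy: the two values count as about the same. Its second model completes the set: the barrier, counted from the separated molecules, rises by 2.2 kcal/mol on the way from the gas phase into the SMD (solvation model based on density) continuum model of toluene, at B3LYP-D3(BJ)/def2-SVP, in electronic energy.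

There remains the place where the step leads. The path has a reaction energy of -14.6 kcal/mol between the minima at the two ends of the path, in electronic energy at ωB97M-V/def2-TZVP//B3LYP-D3(BJ)/def2-SVP in the gas phase. The same path has a reaction energy of -9.3 kcal/mol between the minima at the two ends of the path, in electronic energy at B3LYP-D3(BJ)/def2-SVP in the gas phase. The step has a reaction energy of -20.9 kcal/mol between the separate, relaxed molecules of the two sides, in electronic energy at ωB97M-V/def2-TZVP//B3LYP-D3(BJ)/def2-SVP in the gas phase. The blind forecast of -14.0 kcal/mol for the reaction energy in electronic energy between the separate, relaxed molecules of the two sides at ωB97M-V/def2-TZVP//B3LYP-D3(BJ)/def2-SVP in the gas phase came out 6.9 kcal/mol too high.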